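The new bonds in `O=C1CC[CH:5]=[C:2]1Br.N#Cc1ccc([C:9](=[O:10])[O:6][OH:8])cc1>>O=C1CC[C@@H:5]2[C@@:2]1(Br)[O:8]2.N#Cc1ccc([C:9]([OH:10])=[O:6])cc1` are C5-O8, C2-O8 and H8-O10. O8-H8 and O8-O6 break. The step drawn here, read from left to right, is an epoxidation of an alkene by a peracid (the Prilezhaev reaction).

One reactant is a ketone with a five-membered ring. Its double bond is C5-C2. C2 carries a bromine atom and is bonded directly to the carbonyl carbon; C5 carries one hydrogen and is bonded to a methylene carbon of the ring. The other reactant is a peracid on a benzene ring, with a cyano group para to the peracid group. In that group C9 is doubly bonded to O10 and singly bonded to O6, O6 is bonded to O8, and O8 bears H8.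

Two molecules stand on the product side. One is a bicyclic epoxide, with a three-membered ring fused to the five-membered ring of the ketone. The other is a carboxylic acid with the cyano group para to the acid group. C5-O8 forms and C2-O8 forms, and O8 becomes the ring oxygen of the epoxide. O8-O6 breaks. C5-C2 drops to a single bond. O8-H8 breaks and H8-O10 forms, as H8 passes from O8 to O10. O6-C9 rises to a double bond and C9-O10 drops to a single bond, making O6 the carbonyl oxygen of the acid and O10 its hydroxyl oxygen. The epoxide is drawn with a defined configuration at C5 and at C2.

The geometries come from B3LYP-D3(BJ)/def2-SVP and stay the same at both levels; all energies are electronic energies in the gas phase; each reaction energy is taken between the separate, relaxed molecules of the two sides. The reaction energy of this step is -43.9 kcal/mol at B3LYP-D3(BJ)/def2-SVP, -46.6 kcal/mol at ωB97M-V/def2-TZVP, a shift of -2.7 kcal/mol. In this class, with 503 steps counted, the median shift is -2.0 kcal/mol and eight of ten fall between -2.8 kcal/mol and -1.4 kcal/mol; this step is among those counted and lies inside that span. As to a further step of the class, the class's rule gives its reaction energy at ωB97M-V/def2-TZVP as the one at B3LYP-D3(BJ)/def2-SVP less 2.0 kcal/mol, usually to within 0.8 kcal/mol, that span's farthest reach from its median; that margin is on the change of level alone. On this step: -43.9 kcal/mol less 2.0 kcal/mol gives -45.9 kcal/mol; the value computed at ωB97M-V/def2-TZVP is -46.6 kcal/mol, a gap of 0.7 kcal/mol, inside the margin.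

How often such an estimate holds was counted on some computed cases of the class; for further cases it may hold less often.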